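Notes to self on this cycloaddition. Start with what is drawn. In `FC(F)(F)c1cccc([C:3]#[N+:1][O-:2])c1` the carbon C3 hangs on an aryl ring that carries a trifluoromethyl group, and it runs on through N1, formally positive, to O2, formally negative. In `COC(=O)[C:9]#[C:5]C(F)(F)F` the triple bond joins C9, which bears the methyl ester group, to C5, which bears a trifluoromethyl group. C3-C9 forms and O2-C5 forms, which closes the ring of `COC(=O)[c:9]1[c:3](-c2cccc(C(F)(F)F)c2)[n:1][o:2][c:5]1C(F)(F)F`. At the saddle point the reacting atoms make a ring of five.

The forecaster reasoned that both groups on the alkyne pull electron density from the triple bond and narrow the frontier-orbital gap to the dipole. It reasoned that the aryl group on the dipole would not offset this much. It also thought that an alkyne should be a poorer partner than an alkene, and it expected a barrier somewhat below that of a plain alkyne. For the reaction energy the forecaster argued that pi bonds and formal charges would be traded for two sigma bonds in a stabilised ring, so it expected a strongly downhill step.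

Convention before any energy: unless something else is named, an energy here is an electronic energy at ωB97M-V/def2-TZVP on geometries from B3LYP-D3(BJ)/def2-SVP in the gas phase, and a barrier is counted from the separated molecules. For this saddle point the calculation gives a barrier of 7.1 kcal/mol in electronic energy above the separated molecules at ωB97M-V/def2-TZVP//B3LYP-D3(BJ)/def2-SVP in the gas phase. The blind forecast of 13.0 kcal/mol for the barrier in electronic energy above the separated molecules at ωB97M-V/def2-TZVP//B3LYP-D3(BJ)/def2-SVP in the gas phase came out 5.9 kcal/mol too high. The whole step comes with a -88.2 kcal/mol reaction energy in electronic energy between the separate, relaxed molecules of the two sides at ωB97M-V/def2-TZVP//B3LYP-D3(BJ)/def2-SVP in the gas phase. On that energy, the blind forecast of -70.0 kcal/mol for the reaction energy in electronic energy between the separate, relaxed molecules of the two sides at ωB97M-V/def2-TZVP//B3LYP-D3(BJ)/def2-SVP in the gas phase came out 18.2 kcal/mol too high.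

Now the starting point of the count. The two partners form a complex, and from there the same saddle point has a barrier of 14.0 kcal/mol in electronic energy above the complex of the two partners at ωB97M-V/def2-TZVP//B3LYP-D3(BJ)/def2-SVP in the gas phase. At the geometry's own level, counted from the complex of the two partners the barrier in electronic energy at B3LYP-D3(BJ)/def2-SVP in the gas phase is 10.1 kcal/mol higher than counted from the separated molecules. Keep basis-set superposition in mind: with a double-zeta basis, partners that sit close use each other's basis functions, so the complex and the saddle point both come out a few kcal/mol too low relative to the separated molecules.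

Then the level of theory, geometries untouched: keeping the structures of the saddle point and of the minima on both sides as B3LYP-D3(BJ)/def2-SVP gave them, the barrier in electronic energy above the separated molecules in the gas phase is 3.3 kcal/mol at B3LYP-D3(BJ)/def2-SVP, 10.9 kcal/mol at M06-2X/def2-TZVP, 11.1 kcal/mol at ωB97X-D/def2-TZVP and 7.1 kcal/mol at ωB97M-V/def2-TZVP. As shifts against the geometry's own level, going from B3LYP-D3(BJ)/def2-SVP to M06-2X/def2-TZVP//B3LYP-D3(BJ)/def2-SVP, in electronic energy in the gas phase, raises the barrier, counted from the separated molecules, by 7.6 kcal/mol. Likewise, going from B3LYP-D3(BJ)/def2-SVP to ωB97X-D/def2-TZVP//B3LYP-D3(BJ)/def2-SVP, in electronic energy in the gas phase, raises the barrier, counted from the separated molecules, by 7.8 kcal/mol.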